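How high is the barrier of this step, and is that one figure or several?

Start with the ring as drawn, `C[Si](C)(C)[C:9]1=[C:1](Cl)[CH2:7][O:2][C:3](=O)[CH2:8]1`. It has six atoms: C9, C1, C7, O2, C3 and C8. C9 bears the trimethylsilyl group and C1 bears the chlorine, and these two carbons share the ring's double bond. Next to C1 stands C7, a methylene carbon joined to the ring oxygen O2. Next to C9 stands C8, a second methylene carbon, joined to C3. C3 is the carbonyl carbon of the ester group, and O2 is the ester oxygen inside the ring.

Now the whole step: `C[Si](C)(C)[C:9]1=[C:1](Cl)[CH2:7][O:2][C:3](=O)[CH2:8]1>>C[Si](C)(C)[C:9]([C:1](Cl)=[CH2:7])=[CH2:8].O=[C:3]=[O:2]`. Read the two sides against each other. On the right, one molecule of carbon dioxide holds C3, O2 and the carbonyl oxygen. The other four ring atoms make an open chain, C8, C9, C1, C7, with the silyl group on C9 and the chlorine on C1. The ring opens at two places: C8-C3 breaks, and C7-O2 breaks, in the same step. Those two bonds flank O2-C3, so C3 and O2 leave as a unit. O2-C3 rises to a double bond. C8-C9 rises to a double bond and C1-C7 rises to a double bond, while C9-C1 drops to a single bond. No new bond joins atoms that were apart: every other change is a change of order on a bond already there. The ring's one double bond has become two at the ends of the chain, joined through a single bond: a diene, `C=C(Cl)C(=C)[Si](C)(C)C`, with the silyl group and the chlorine on its two inner carbons.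

Energies are electronic, at B3LYP-D3(BJ)/def2-SVP; the barrier is counted from the minimum at the reactant end of the path; each number in a solvent rests on single points at the gas-phase geometries and is set against the gas phase; 0.5 kcal/mol or less counts as about the same. For this step the calculation finds a barrier of 41.3 kcal/mol in the gas phase. C9 keeps its trimethylsilyl group and C1 keeps its chlorine from the ring to the diene. In the conductor-like model acetonitrile lowers the barrier by 1.7 kcal/mol and toluene lowers it by 0.9 kcal/mol. C3 keeps its carbonyl oxygen on both sides of the arrow. In SMD acetonitrile lowers the barrier by 1.1 kcal/mol and toluene lowers it by 0.2 kcal/mol: the second counts as about the same as in the gas phase. The two continuum models part most for toluene: SMD gives a barrier 0.7 kcal/mol higher than the conductor-like model. Charges are IAO charges. The labelled atoms are the ring atoms C9, C1, C7, O2, C3 and C8: C8-C3 breaks, C7-O2 breaks, C8-C9 rises to a double bond, C1-C7 rises to a double bond, O2-C3 rises to a double bond, and C9-C1 drops to a single bond. The labelled atoms bear about as much charge, whatever its sign, at the transition state as at the reactant end of the path. Of every 100 steps computed alike whose labelled atoms bear about as much charge, signs aside, at the transition state, acetonitrile in the conductor-like model lowers the barrier in 51, leaves it about the same in 33 and raises it in 16: this step is one of the 51 with the lower barrier; in SMD acetonitrile lowers this step's barrier.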